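`COC(=O)c1cc[c:6]([O:4]/[CH:7]=[N:1]/C)nc1>>COC(=O)c1cc[c:6]([N:1](C)[CH:7]=[O:4])nc1`

`C/[N:1]=[CH:7]/[O:4][c:6]1ccccn1>>C[N:1]([CH:7]=[O:4])[c:6]1ccccn1`

Each of the two reactions drawn here, read from left to right, is a Chapman rearrangement.

The single change between the two structures is one substituent on the pyridine ring: the methoxycarbonyl member bears a methyl ester group at the ring position where the hydrogen member bears a hydrogen atom. Each reactant is an imidate. Its ring carbon C6, the neighbour of the ring nitrogen, is joined to the oxygen O4. O4 is joined to the carbon C7, which carries one hydrogen atom, and C7 is double-bonded to the nitrogen N1, which bears a methyl group. In both reactions C6-N1 forms and C6-O4 breaks. Within the chain, O4-C7 rises to a double bond and C7-N1 drops to a single bond. The ester group stands on the ring carbon opposite C6, three ring bonds from it in either direction round the ring. It is therefore further off: it sits neither on a reacting atom nor next to one. Each product is a formamide: C7 bears the double-bonded oxygen O4 and its hydrogen atom, and N1 bears C7, the methyl group and the pyridine ring through C6.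

Either member's barrier starts from the reactant at its lowest located minimum; all barriers here come from one level, B3LYP-D3(BJ)/def2-SVP, in the gas phase; both kinds of energy rest on the geometries computed at B3LYP-D3(BJ)/def2-SVP, and the harmonic frequencies are computed there too; at 1.0 kcal/mol or less a gap counts as too close to call; the zero-point-corrected energy is the electronic energy plus the zero-point energy of the harmonic vibrations.

In electronic energy, the methoxycarbonyl member has a barrier of 37.4 kcal/mol and the hydrogen member one of 40.0 kcal/mol; the methoxycarbonyl member's is the lower by 2.6 kcal/mol.

The barriers in the zero-point-corrected energy are 36.0 kcal/mol for the methoxycarbonyl member and 38.3 kcal/mol for the hydrogen member: the two lie 2.3 kcal/mol apart, and the methoxycarbonyl member has the lower barrier.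

From electronic energy to the zero-point-corrected energy the methoxycarbonyl member's barrier moves by -1.4 kcal/mol and the hydrogen member's by -1.7 kcal/mol: the gap (the hydrogen member's barrier less the methoxycarbonyl member's) goes from +2.6 kcal/mol to +2.3 kcal/mol and so moves by 0.3 kcal/mol.

For the 178 pairs counted in this class, which 132 reactions make up, 1.6 kcal/mol is the median size of a barrier's move and 0.2 kcal/mol that of a gap's; eight of ten gaps move by 0.3 kcal/mol or less; of the 99 pairs whose gap is called in electronic energy, the order in the zero-point-corrected energy is the same in 86, the reverse in none and too close to call in 13; the class's count takes in this pair too.

Should a further pair of this class come up, the gap in electronic energy carries over to the zero-point-corrected energy as it is, within 0.3 kcal/mol in eight cases of ten; a single barrier is another matter: its median move, 1.6 kcal/mol, is at least twice the gap's, 0.2 kcal/mol; what is counted is what the change of the kind of energy does to a pair's gap, not the error of the harmonic treatment.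

With 0.3 kcal/mol, the move of this pair's gap lies within the allowance of 0.3 kcal/mol; and the order stands: the lower barrier is the methoxycarbonyl member's in electronic energy and in the zero-point-corrected energy.

How often such an estimate holds was counted on some computed cases of the class; for further cases it may hold less often.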